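`C1COC([C:4]#[N+:9][S-:6])O1.Clc1cccc([C:8]#[N:1])c1`

In this ring synthesis I change one thing, the group on C4, and four groups go there: 1,3-dioxolan-2-yl, propyl, methoxymethyl and (methoxycarbonyl)methyl. Written out for the first of them, the reaction is `C1COC([C:4]#[N+:9][S-:6])O1.Clc1cccc([C:8]#[N:1])c1>>Clc1cccc(-[c:8]2[s:6][n:9][c:4](C3OCCO3)[n:1]2)c1`. The partner `N#Cc1cccc(Cl)c1` is the same in every member. The four partners that carry the varied group are `[S-][N+]#CC1OCCO1`, `CCCC#[N+][S-]`, `COCC#[N+][S-]` and `COC(=O)CC#[N+][S-]`.

All four members do the same job. A chain of three atoms, C4, N9 and S6, meets the cyano group of the chlorinated arene, made up of C8 and N1. C4-N1 forms at one end of the chain and S6-C8 forms at the other. C4-N9 and N1-C8 are drawn as triple bonds in the starting materials and as ring bonds in the product. In the drawing, S6 carries a formal negative charge and N9 a formal positive charge, and the product carries no formal charges. The new ring has five atoms: one sulfur, two nitrogens and two carbons. The arene with its chlorine ends up on C8, and the varied group stays on C4.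

Now for what differs. The varied group stands directly on C4, which lies two bonds from S6. In all four groups the atom attached to C4 is a carbon, and the differences start there. In the 1,3-dioxolan-2-yl group that carbon belongs to a ring of its own and bears two oxygens. In the methoxymethyl group it is a methylene carrying one oxygen. In the (methoxycarbonyl)methyl group it is a methylene attached to the ester carbon, which puts the oxygens one atom out. The propyl group is a plain chain of three carbons with no oxygen at all. Sorted by the drawing, propyl stands alone as the group without oxygen, 1,3-dioxolan-2-yl and methoxymethyl have oxygen directly on the attached carbon, and (methoxycarbonyl)methyl has it on the ester group.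

That leaves three practical questions. How high is the climb for each group? Does the energy released on closing the ring change from group to group? And does a change beside C4 touch one new bond differently from the other?

Unless something else is named, an energy here is an electronic energy at ωB97M-V/def2-TZVP on geometries from B3LYP-D3(BJ)/def2-SVP in the gas phase and a barrier is counted from the separated molecules. Take the ring-bearing group beside the plain chain: the barrier in electronic energy above the separated molecules at ωB97M-V/def2-TZVP//B3LYP-D3(BJ)/def2-SVP in the gas phase for the 1,3-dioxolan-2-yl member, 5.1 kcal/mol, and that for the propyl member, 6.1 kcal/mol, are about the same. Then come the two open chains that carry oxygen: the barrier in electronic energy above the separated molecules at ωB97M-V/def2-TZVP//B3LYP-D3(BJ)/def2-SVP in the gas phase for the methoxymethyl member, 6.3 kcal/mol, and that for the (methoxycarbonyl)methyl member, 5.6 kcal/mol, are about the same. Across all four groups the calculation finds a range of 1.2 kcal/mol between the lowest and the highest value of the barrier in electronic energy above the separated molecules at ωB97M-V/def2-TZVP//B3LYP-D3(BJ)/def2-SVP in the gas phase in the series.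

Next comes the energy of the whole reaction, from the starting pair to the finished ring. In rising order of the reaction energy in electronic energy between the separate, relaxed molecules of the two sides at ωB97M-V/def2-TZVP//B3LYP-D3(BJ)/def2-SVP in the gas phase: the 1,3-dioxolan-2-yl member, -62.2 kcal/mol; the (methoxycarbonyl)methyl member, -60.8 kcal/mol; the methoxymethyl member, -58.7 kcal/mol, and the propyl member, -57.8 kcal/mol, about the same.

Now to the top of the climb itself. How far along are the new bonds when the molecules get there? By bond order is meant the Wiberg bond order in the IAO basis, at B3LYP-D3(BJ)/def2-SVP. The transition state is early in all four members. Group by group, on average the two forming bonds stand at 21% of their change in bond order at the transition state of the 1,3-dioxolan-2-yl member, and on average the two forming bonds stand at 22% of their change in bond order at the transition state of the propyl member. For the remaining pair, on average the two forming bonds stand at 22% of their change in bond order at the transition state of the (methoxycarbonyl)methyl member, and on average the two forming bonds stand at 22% of their change in bond order at the transition state of the methoxymethyl member.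

Which of the two new bonds has come further, C4-N1 or S6-C8? The ester-bearing member is a good one to look at closely. C4-N1 has made 23% of its change in bond order at the transition state of the (methoxycarbonyl)methyl member, while S6-C8 has made 21% of its change in bond order. C4-N1 and S6-C8 are about equally far along at the transition state of the (methoxycarbonyl)methyl member.

A single figure describes how evenly the two bonds change. The calculation reports a synchronicity of 1.00 at the transition state of the propyl member, beside a synchronicity of 0.97 at the transition state of the 1,3-dioxolan-2-yl member. The two open chains with oxygen come in with a synchronicity of 0.97 at the transition state of the (methoxycarbonyl)methyl member and a synchronicity of 0.97 at the transition state of the methoxymethyl member.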